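`CC(=O)OC[C:1]1=[C:2](C(F)(F)F)[C@H:4]2CC[C@@H:6]1[C:8]2=[O:9]`

The bonds C4-C8 and C6-C8 have to be broken, but what has to be made as you read `CC(=O)OC[C:1]1=[C:2](C(F)(F)F)[C@H:4]2CC[C@@H:6]1[C:8]2=[O:9]>>CC(=O)OC[C:1]1=[CH:6]CC[CH:4]=[C:2]1C(F)(F)F.[C-:8]#[O+:9]` from left to right? As drawn, from left to right, this step is a cheletropic loss of carbon monoxide from a cyclic ketone to a diene.

Start with the reactant, a bridged bicyclic ketone. You can trace its six-membered ring from C1 to C2, on to C4, through two methylene carbons to C6, and back to C1, with a double bond between C1 and C2. The carbonyl carbon C8 spans C4 and C6 as a one-atom bridge, and O9 is its oxygen. What sits at the reacting atoms? C2 carries a trifluoromethyl group. C1 carries a methylene group, and that methylene is bound through oxygen to an acetate ester. C4 and C6 are the two bridgeheads, and each bears one hydrogen and is a stereocentre as drawn.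

So what gets made? You will find no bond between atoms that start apart. Every other change lies in a bond that is already there. C4-C2 rises to a double bond, C1-C6 rises to a double bond, and C2-C1 drops to a single bond. C8 departs with O9, and C8-O9 rises to a triple bond. What is new in the organic product? Its six-membered ring now holds two double bonds, joined by the single bond between C1 and C2. C4 and C6 are now ring carbons with one hydrogen each and three neighbours in all, and the trifluoromethyl group and the ester-bearing methylene stay on C2 and C1.

Electronic energies in the gas phase, barriers from the reactant at its lowest located minimum; both levels on geometries from B3LYP-D3(BJ)/def2-SVP. The barrier of this step: 35.8 kcal/mol at B3LYP/def2-SVP; 34.8 kcal/mol at B3LYP-D3(BJ)/def2-SVP; the move, -1.0 kcal/mol. In its class, 378 steps computed alike, the same change comes to -1.1 kcal/mol in the median and to between -1.8 kcal/mol and -0.6 kcal/mol in eight of ten: this step lies inside that span. The barrier at B3LYP/def2-SVP with the class's median added came within 0.7 kcal/mol of the barrier at B3LYP-D3(BJ)/def2-SVP in eight of ten or more of these steps: allow for as much on a next step of the class. Held against this step: the sum, 34.7 kcal/mol, lies 0.1 kcal/mol from the barrier at B3LYP-D3(BJ)/def2-SVP, 34.8 kcal/mol: inside the allowance.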